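Which bonds change in `[CH:2]#[N+:1][S-:7].C[C:5](C)=[CH:3]c1ccncc1>>C[C:5]1(C)[CH:2]=[N:1][S:7][C@H:3]1c1ccncc1`, and how high is its barrier?

Two bonds have to be made, C2-C5 and S7-C3, and none has to be broken outright. Two others change their order: C2-N1 drops to a double bond, and C5-C3 drops to a single bond. As drawn, from left to right, this step is a 1,3-dipolar cycloaddition of a nitrile sulfide to an alkene.

Start with the nitrile sulfide, `[CH:2]#[N+:1][S-:7]`. It is a chain of three heavy atoms: C2, N1 and S7. C2 stands at one end, bears one hydrogen and is joined to N1 by a triple bond. N1 carries a formal positive charge and is joined by a single bond to S7, which carries a formal negative charge. The two formal charges cancel, so the molecule is neutral overall.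

The alkene is `C[C:5](C)=[CH:3]c1ccncc1`. Its double bond joins C5 to C3. C5 bears two methyl groups and no hydrogen. C3 bears one hydrogen and a pyridine ring, attached through the ring carbon across from the ring nitrogen. That pyridine ring is drawn the same on both sides of the arrow.

The two ends of the chain are the atoms that bond to the alkene: C2 bonds to C5, the carbon with the two methyl groups, and S7 bonds to C3, the carbon with the pyridine ring.

The product is `C[C:5]1(C)[CH:2]=[N:1][S:7][C@H:3]1c1ccncc1`, and what is new in it is a ring of five atoms: C5, C2, N1, S7 and C3. Its formal charges are gone. C2 now bears its hydrogen and a double bond to N1, C5 keeps both methyl groups as a ring carbon, and C3 is a stereocentre that bears hydrogen, the pyridine ring, S7 and C5.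

Both barriers count from the separated molecules, at B3LYP-D3(BJ)/def2-SVP, with geometries and harmonic frequencies of that level, as ideal gases at 298.15 K and 1 atm each; in this class two molecules meet at the saddle point. From electronic to Gibbs free energy a barrier adds three changes: zero-point energy, thermal enthalpy, and entropy times minus the temperature. 6.3 kcal/mol in electronic energy, 18.5 kcal/mol in free energy: a correction of +12.2 kcal/mol. Two molecules become one unit at the saddle point, so free motion turns into vibration: the entropy term alone comes to +11.8 kcal/mol. In the 491 reactions counted for this class the median correction is +13.3 kcal/mol, four in five from +12.2 kcal/mol to +14.8 kcal/mol; here it lies at the lower end of that range. Adding 13.3 kcal/mol to the electronic barrier of each of these reactions gave the one in free energy to within 1.5 kcal/mol in at least four cases in five: the margin to keep. 6.3 kcal/mol plus 13.3 kcal/mol makes 19.6 kcal/mol; computed: 18.5 kcal/mol; the gap, 1.1 kcal/mol, lies inside the margin.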